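`[CH:7]#[CH:6].c1cncc([S:4][OH:2])c1>>c1cncc([S@:4]([CH:6]=[CH2:7])=[O:2])c1`

`[CH:7]#[CH:6].C[S:4][OH:2]>>C[S@:4]([CH:6]=[CH2:7])=[O:2]`

The two reactions shown share their class: either one, taken from left to right as drawn, is a syn addition of a sulfenic acid to an alkyne over five centres, giving the vinyl sulfoxide.

The 3-pyridyl member and the methyl member share one partner, ethyne, with its carbons labelled C6 and C7, and one reacting unit in the other partner: S4 bonded to O2, and O2 bonded to H2. The left-hand side of each reaction holds these two separate molecules; the right-hand side holds one molecule, the vinyl sulfoxide. In that product, S4 carries O2 and a vinyl group attached through C6, and H2 is one of the hydrogens on C7. The right-hand side has two bonds that the left-hand side lacks, C7-H2 and C6-S4, and O2-H2 is lost. C7-C6 is a triple bond on the left-hand side and a double bond on the right-hand side; the sulfur-oxygen bond is drawn single on the left-hand side and double on the right-hand side. One group differs. In the 3-pyridyl member it is a pyridine ring bonded to S4 through a ring carbon, with the ring nitrogen two bonds from that carbon; in the methyl member it is a methyl group bonded to S4 through its carbon. On both sides of each reaction, this group sits directly on S4, an atom whose bonds change.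

Either member's reaction energy is a difference between the separate, relaxed molecules of the two sides: right-hand side less left-hand side; lower means further towards the negative; at 1.0 kcal/mol or less apart, two reaction energies are too close to call; only the kind of energy changes; level and medium stay B3LYP-D3(BJ)/def2-SVP and the gas phase; structures are not part of the comparison: reactants and products are those of B3LYP-D3(BJ)/def2-SVP, and so are the harmonic frequencies; the conditions behind a free energy are an ideal gas at 1 atm for each molecule, and 298.15 K; both reactions join two molecules into one; the entropy lost with the free motion of two molecules enters only the free energy, with a plus sign. For the reaction energy in electronic energy the calculation returns -25.9 kcal/mol for the 3-pyridyl member and -27.7 kcal/mol for the methyl member; the difference comes to 1.8 kcal/mol, and the lower value belongs to the methyl member. In free energy the reaction energy of the 3-pyridyl member is -12.8 kcal/mol and that of the methyl member -14.6 kcal/mol: the methyl member is lower in reaction energy by 1.8 kcal/mol. Run the methyl member's reaction forwards and the 3-pyridyl member's backwards, on paper: the energy of that exchange is the methyl member's reaction energy less the 3-pyridyl member's. The step from electronic energy to free energy changes the reaction energy of the 3-pyridyl member by +13.1 kcal/mol and that of the methyl member by +13.1 kcal/mol; the difference is -1.8 kcal/mol both times: unchanged to the tenth. For this class the count runs over 279 pairs, which draw on 200 reactions: a reaction energy shifts by 14.5 kcal/mol in the median, a difference by 0.4 kcal/mol (sizes only); eight in ten differences change by 0.7 kcal/mol at most; 191 pairs can be ranked in electronic energy, and in free energy the ranking is unchanged in 178, reversed in none and lost, as too close, in 13; this pair is one of the pairs counted for the class. In the case of one more pair from this class, take the difference in free energy to be its value in electronic energy: within 0.7 kcal/mol of that value eight times out of ten; of the 191 ranked pairs the ranking survives in 178; for a single reaction energy the median shift is 14.5 kcal/mol: at least twice a difference's 0.4 kcal/mol; what is measured is the change of the kind of energy, not the error of the harmonic treatment. In this pair the difference is the same to the tenth at both settings, within the rule's 0.7 kcal/mol; and the methyl member keeps the lower reaction energy from electronic energy to free energy.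

How often such an estimate holds was counted on some computed cases of the class; for further cases it may hold less often.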